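I begin with the bonds that form and break. I put the step in front of me. `[CoH:1]<-1(<-[C-]#[O+])(<-[C-:3]#[O+])(<-[P:6](C)(C)C)<-[CH:2]([C@@H]2CC(=O)c3cc(Br)ccc3N2C(OC)=O)=[CH2:4]1>>[Co:1](<-[C-:3]#[O+])([C@H:2]([C@@H]1CC(=O)c2c(N1C(=O)OC)ccc(c2)Br)[CH3:4])(<-[C-]#[O+])<-[P:6](C)(C)C`. C4-H1 forms while Co1-H1 and Co1-C4 turn into an agostic contact. In kind, the step is an insertion of an alkene into a cobalt-hydrogen bond that gives the branched alkyl. Now I read the metal. H1 sits directly on Co1. The alkene C2-C4 sits on Co1 side-on, through both of its carbons. In the starting complex Co1 holds trimethylphosphine and two carbon monoxide ligands. C3 is the carbon of one carbon monoxide ligand, and P6 is the phosphorus of the phosphine. C2 also carries the rest of the molecule: a nitrogen ring with a ketone, fused to a benzene ring with a bromine. The ring nitrogen carries a methyl carbamate group. Behind the structures and energies stands OrbMol v2 (a neural network potential); OrbMol v2 was fitted to ωB97M-V/def2-TZVPD, and a small network trained at that level on like steps corrected geometries and energies alike. The drawing leaves me with questions. How does the alkene lie against the line from Co1 to H1? Where does P6 stand as H1 moves? How far has H1 travelled at the top of the barrier? Does Co1 let go of H1 at the end? What does the climb cost, and where does it end?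

I take the alkene first. At the start the alkene lies across the line from Co1 to H1, and at the saddle point it is still partly turned. I turn to the phosphine. On Co1, P6 starts opposite H1, and at the end it stands beside H1. Now the lengths around H1. Co1-H1 goes from 1.46 Å in the starting form to 1.49 Å at the top of the barrier and to 1.74 Å in the final form. C4-H1 is 1.63 Å at the top of the barrier and 1.17 Å in the final form. Then the carbon that receives it. Co1-C4 is 2.09 Å at the top of the barrier, against 2.06 Å in the starting form and 2.19 Å in the final form. C2-C4 reads 1.41 Å at the top of the barrier, against 1.40 Å in the starting form and 1.50 Å in the final form. C2 stays on the metal throughout. Co1-C2 is 2.06 Å at the top of the barrier and 1.95 Å in the final form. I check the angles of the moving part. The angle Co1-H1-C4 measures 84° at the top of the barrier, and the angle C2-Co1-H1 is 87° at the top of the barrier. I glance at one carbon monoxide ligand. Co1-C3 comes to 1.79 Å at the top of the barrier, against 1.77 Å in the starting form and 1.75 Å in the final form. The end form needs a second look. At the end H1 and C4 are held by Co1 in an agostic contact that is not drawn.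

Now the energies. Barriers count from the first minimum, as gas-phase electronic energy. The step costs an activation barrier of 10.4 kcal/mol. The path was followed from one initial conformer. The second minimum sits 2.2 kcal/mol above the first. I note a return barrier of 8.2 kcal/mol. I finish with my notes. Zero-point energy is left out of the electronic energies, while a hydrogen moves in this step. All three points were treated with paired spins, as a singlet. Forms with the ligands rearranged were not computed. No other reactive group of the molecule was tried. Just this step of the cycle was calculated. Which carbon ends on cobalt was set by the drawing and not found by the calculation.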